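The bonds to be made and broken are read from the reaction as drawn, `C/[N:9]=[N+:7](\C)[N-:3]C(=O)C(F)(F)F.C=CC[CH:1]=[CH2:8]>>C=CC[C@H:1]1[N:9](C)[N:7](C)[N:3](C(=O)C(F)(F)F)[CH2:8]1`. The step drawn here, read from left to right, is a 1,3-dipolar cycloaddition of an azimine to an alkene. The azimine is an open chain of three nitrogen atoms, N9, N7 and N3. N9 carries a methyl group and is double-bonded to N7, which carries a second methyl group and the formal positive charge. N7 is singly bonded to N3, which holds the formal negative charge and bears a trifluoroacetyl group through its carbonyl carbon. The alkene is a chain of five carbons with a double bond at each end and one methylene group between them; the double bond that reacts is C1-C8. C8 is the terminal carbon of that double bond, with two hydrogens, and C1 has one hydrogen and an allyl group. N9-C1 forms at one end of the nitrogen chain and N3-C8 at the other, and these two new bonds join the two molecules into a five-membered ring of C1, N9, N7, N3 and C8. N9-N7 drops to a single bond, and C1-C8 drops to a single bond. The product has no formal charges. C1 is a stereocentre in the product, drawn as a single configuration. Barriers are heights above the separated molecules; nothing was optimised in a solvent model: the gas-phase geometries are kept, and the energy in such a model is computed on them as they are; barriers are told in electronic energy, at B3LYP-D3(BJ)/def2-SVP. For this step a barrier of 2.6 kcal/mol in the gas phase stands beside one of 7.7 kcal/mol in a conductor-like polarizable continuum model of acetonitrile; the shift with the change of medium is +5.1 kcal/mol. With 203 steps of this class counted, a median shift of +4.1 kcal/mol is found, and a span of +1.7 kcal/mol to +6.3 kcal/mol for eight of ten; this step belongs to those counted and lies within that span. For a further step that belongs to this class, the class's rule gives that step's barrier in the conductor-like model of acetonitrile as the one in the gas phase plus 4.1 kcal/mol, in most cases within 2.4 kcal/mol, the span's greatest distance from the median; the margin is as wide as the shift scatters in the class and says nothing of a model's accuracy; more than half of the median shift is margin here (2.4 kcal/mol of 4.1 kcal/mol): the direction carries to a further step, the size much less so. For the step at hand, 2.6 kcal/mol plus 4.1 kcal/mol gives 6.7 kcal/mol, beside 7.7 kcal/mol computed in the conductor-like model of acetonitrile, and that leaves 1.0 kcal/mol, inside the margin; with nothing added the gap would be 5.1 kcal/mol.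

How often such an estimate holds was counted on some computed cases of the class; for further cases it may hold less often.

This step's gas-phase barrier is better taken from ωB97M-V/def2-TZVP, which on the same geometries gives 11.2 kcal/mol.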